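How high is the barrier when a ring swings past its neighbour through their common plane? Each shows a biaryl-type turn through the plane. Every bond in each drawing stays in place along these paths, and start and end are drawn alike. Take the drawings in turn, and read the atoms on both sides of the moving bond before anything else.

The first is `CN[C:2](=O)[c:8]1ccc(C#N)[cH:7][c:6]1-[c:9]1[n:1]([C:10](C)(C)[CH3:3])c2ccc(-c3cnc(N)nc3)cc2[n:5]1`. Here C9-C6 links the imidazole part of a benzimidazole to a benzene ring that carries a nitrile group, and the far side of the benzimidazole holds an aminopyrimidine. Next to the axis of compound P, N1 bears a branched alkyl carbon, N5 is bare, C8 bears an acyl carbon and C7 bears a hydrogen. The branched carbon C10 is the centre of a tert-butyl group, and the acyl carbon C2 belongs to a methyl amide. At the top of the barrier N1 of compound P faces C7 and N5 faces C8.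

Next comes `CN1CCN(c2cc[c:16](-[c:15]3cnc(N)[n:13][c:17]3-[c:11]3[c:14]([OH:12])ccc[cH:18]3)cc2)CC1`. Here C11-C17 links a benzene ring to an aminopyrimidine. Around C11-C17 of compound Q, C18 bears a hydrogen, C14 bears a hydroxy group, N13 is bare and C15 bears an aryl ring. The aryl ring on C15 starts at C16 and carries a methylpiperazine at its far end. Going through the plane brings C14 of compound Q past N13 and C18 past C15.

Then there is `O=C(NC1(c2ccc(Cl)cc2)CC1)c1c(Cn2cncn2)[c:20](-[c:24]2ccc(Cl)cc2)[n:22](-[c:26]2[c:21](Cl)cc(Cl)c[cH:25]2)[n:19]1`. Here N22-C26 links a pyrazole to a dichlorobenzene ring. Around N22-C26 of compound R, N19 is bare, C20 bears an aryl ring, C25 bears a hydrogen and C21 bears a chlorine. The aryl ring on C20 starts at C24 and holds a chlorine at its far end, while the rest of the pyrazole carries a triazolylmethyl group and an amide bearing a cyclopropane. In the flat form of compound R C20 lines up with C25, and N19 with C21.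

How do the barriers rank across these drawings? Read each energy as a gas-phase electronic energy and each barrier as the height above the first minimum. Behind the numbers is a neural network potential, OrbMol v2, built to match ωB97M-V/def2-TZVPD; each barrier comes from one starting conformer only. In each case one way over the top was computed, and others may exist.

The path over the benzimidazole axis crosses a saddle point 18.4 kcal/mol above the start for compound P. In the starting form the angle between the two ring planes of compound P is about 75°, at the top of the barrier 3°, in the final form about 80°. The motion takes a turn about C2-C8 of compound P with it. The motion takes a turn about N1-C10 of compound P with it. The drawing puts H3 on a methyl of the tert-butyl group and H7 on the benzene ring. H3···H7 of compound P closes to 1.97 Å at the top of the barrier. The end of compound P lies 2.4 kcal/mol above the start.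

The pyrimidine axis gives a climb of 2.7 kcal/mol to the saddle point for compound Q. The angle between the two ring planes of compound Q moves from about 35° through 0° at the top of the barrier to about 35°. The group joined through C16-C15 of compound Q turns along with it. The drawing puts H12 on the oxygen attached to C14. H12···N13 of compound Q closes to 1.65 Å at the top of the barrier. The two minima of compound Q lie 0.1 kcal/mol apart, too little to call one the lower.

Last comes a 10.4 kcal/mol barrier for compound R. The angle between the two ring planes of compound R goes from about 75° in the starting form to 2° at the top of the barrier and to about 80° in the final form. The motion takes a turn about C20-C24 of compound R with it. The drawing puts H25 on C25, the ring partner of C21. At the top of the barrier C24···H25 of compound R is down to 2.21 Å. Start and end of compound R differ by 0.2 kcal/mol and count as level.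

The barriers rise in the order compound Q, compound R, compound P. They differ far from the moving part too, and the numbers hold all of it.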